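The bonds that have to break in `COC(=O)[C@@:4]12C[C@@H](C3CC3)[C@@H:7]([CH:3]=[CH:5]1)[O:9][C:8]2=O>>COC(=O)[C:4]1=[CH:5][CH:3]=[CH:7][C@H](C2CC2)C1.O=[C:8]=[O:9]` are C4-C8 and C7-O9, and the drawing shows none that forms. C8 departs with O9 and its carbonyl oxygen as carbon dioxide, in which O9-C8 rises to a double bond.

The reactant is one molecule with two ester functions: a methyl ester group on C4, and a ring ester in which C8 is the carbonyl carbon and O9 links it to C7. Three chains of atoms join C4 to C7. One runs through C5 and C3, which share a double bond; one runs through C8 and O9; one runs through a methylene carbon and a carbon bearing a cyclopropyl group, and that carbon is the direct neighbour of C7. C4 has no hydrogen: its four neighbours are the ester carbon, C5, C8 and the methylene carbon. C7 bears one hydrogen besides C3, O9 and the cyclopropyl-bearing carbon.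

The organic product is a six-membered carbon ring with two double bonds, one single bond apart. C4-C5 rises to a double bond, C3-C7 rises to a double bond, and C5-C3 drops to a single bond. C4 now bears the methyl ester group, C5 and the methylene carbon; C7 now bears C3, one hydrogen and the cyclopropyl-bearing carbon.

We have computed 57 reactions of this reaction's class ourselves and counted them into a card (a summary in numbers, counted over reactions of one class); as drawn, each of them is a retro-Diels-Alder loss of carbon dioxide from the bicyclic adduct of a 2-pyrone and an alkene; all of them start from the adduct of 2-pyrone, methyl 2-pyrone-3-carboxylate or methyl 2-pyrone-5-carboxylate, and a monosubstituted alkene. At ωB97M-V/def2-TZVP//B3LYP-D3(BJ)/def2-SVP in the gas phase, all energies are electronic; a barrier counts from the minimum at the reactant end of the path. The barriers on the card centre on a median of 38.5 kcal/mol and, for eight of ten, stay between 35.9 kcal/mol and 39.8 kcal/mol. With each member left out in turn, the median of the others misses its barrier by 1.1 kcal/mol on the mean and comes within two kcal/mol for 81% of them. Made without this reaction, the estimate is 38.5 kcal/mol. This reaction's barrier from the calculation itself is 35.7 kcal/mol. Of the card's barriers eight in ten fill a range, and this one lies under its lower end. The estimate stands 2.8 kcal/mol too high, which is larger than the 1.1 kcal/mol that the card errs by on the mean. At the saddle point, C4-C8: between 1.79 Å and 1.84 Å in eight of ten of the card's reactions, 1.83 Å by the card's estimate, 1.84 Å in the calculation; C7-O9: between 2.12 Å and 2.19 Å in eight of ten of the card's reactions, 2.14 Å by the card's estimate, 2.13 Å in the calculation.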